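In `O=[C:6]=[CH2:7].FC(F)[C:1]#[CH:9]>>O=[C:6]1[CH2:7][C:1](C(F)F)=[CH:9]1`, the oxygen sits on C6 and two hydrogens on C7, while the difluoromethyl group sits on C1 and a hydrogen on C9. The step drawn here, read from left to right, is a [2+2] cycloaddition of a ketene with an alkyne to a cyclobutenone. Two bonds form, C6-C9 and C7-C1, and they close a ring through C6, C7, C1 and C9. C7-C6 is drawn double in the reactant and single in the ring, and C9-C1 is drawn triple in the reactant and double in the ring.

The forecaster reasoned that C6 would be strongly electrophilic because it lay between the oxygen and C7. It expected C9 to be the accessible and electron-rich end of the alkyne because the difluoromethyl group on C1 would withdraw electron density, but it was probably mistaken about the polarity, as such a group tends to make the far carbon the electron-poor end. On the forecaster's reasoning, C6-C9 should form first, and C7-C1 should form only once the ketene fragment had twisted C7 towards C1. The forecaster pictured a single transition state with the two bond formations clearly separated in time, a path in two stages. The forecaster judged that the transition state would be central, with C6-C9 partly formed and C7-C1 still long. The forecaster argued that the difluoromethyl group would make the alkyne a poor nucleophile, and it expected the barrier to be raised accordingly.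

The level is B3LYP-D3(BJ)/def2-SVP in the gas phase and the energies are given in electronic energy, unless something else is named; a barrier is counted from the complex of the two partners. By bond order is meant the Wiberg bond order in the IAO basis. On the climb, attention goes to C6-C9 and C7-C1: at 25% of the stretch of the path in which the bonds change the electronic energy at B3LYP-D3(BJ)/def2-SVP in the gas phase is 28.2 kcal/mol above the complex of the two partners, with C7-C1 at 2.59 Å (bond order 0.12), C6-C9 at 1.92 Å (0.34).

Where does the transition state lie? The transition state comes at 37% of the stretch of the path in which the bonds change. In terms of position, the blind forecast that the transition state would be central holds: judged by how far the bond changes have come at the transition state, 41% on average (under 40% early, over 60% late), the transition state is central; the per cent of the stretch says where it lies on the way, which is another measure. For the saddle point the calculation finds a 35.4 kcal/mol barrier in electronic energy above the complex of the two partners at ωB97M-V/def2-TZVP//B3LYP-D3(BJ)/def2-SVP in the gas phase. The path's own figure is a 30.8 kcal/mol barrier in electronic energy above the complex of the two partners at B3LYP-D3(BJ)/def2-SVP in the gas phase. The blind forecast of 31.0 kcal/mol for the barrier in electronic energy above the complex of the two partners at B3LYP-D3(BJ)/def2-SVP in the gas phase was 0.2 kcal/mol too high, which counts as a hit.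

Do the two new bonds change together or one after the other? The blind forecast that C6-C9 would change before C7-C1 along the path holds: along the path C6-C9 changes before C7-C1. C6-C9 reaches half of its change at 34% of the stretch of the path in which the bonds change, and C7-C1 reaches half of its change at 53% of that stretch. For the shape of the path, the blind forecast that the path would run in two stages does not hold: along the path the bonds change in one stage.

On the descent, C7-C1 is the bond to look at: at 74% of the stretch of the path in which the bonds change the electronic energy at B3LYP-D3(BJ)/def2-SVP in the gas phase is 9.4 kcal/mol above the complex of the two partners, with C7-C1 at 2.04 Å (bond order 0.74), C6-C9 at 1.53 Å (0.92). At 74% of that stretch the path is not yet at its end: the energy there lies 49.0 kcal/mol above the minimum at the product end of the path. The step as a whole has a reaction energy in electronic energy between the minima at the two ends of the path at B3LYP-D3(BJ)/def2-SVP in the gas phase that comes to -39.6 kcal/mol.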